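Drawn as `CN[c:7]1o[n:8][c:6](C)[cH:2]1>>CN[C:7]12O[N:8]1[C:6](C)=[CH:2]2`, the step has a methylamino group on C7, a methyl group on C6 and one hydrogen on C2. This step is classed by the bonds that change in it: a carbon-nitrogen bond forms, an aromatic carbon-carbon bond becomes a double bond, an aromatic carbon-carbon bond becomes a single bond, an aromatic carbon-nitrogen bond becomes a single bond, an aromatic carbon-oxygen bond becomes a single bond and an aromatic nitrogen-oxygen bond becomes a single bond; the other members are steps that start from one molecule, taken from two public data sets and computed anew, that share this pattern. The class takes in which changing bonds share an atom and leaves out all else in a structure; in size the members go up to 10 non-hydrogen atoms. The reactant is a five-membered aromatic ring made up of C7, the ring oxygen, N8, C6 and C2. C7 carries two heteroatoms, the ring oxygen and the methylamino nitrogen. N8 has the ring oxygen on one side and the methyl-bearing C6 on the other. C2 lies between C7 and C6 and is the one ring carbon with a hydrogen. C7 and N8 are not neighbours in the ring, as the ring oxygen stands between them, and they are the pair that gets joined. The C7-N8 bond forms across the ring. C7-C2 drops to a single bond, C6-N8 drops to a single bond, and C6-C2 rises to a double bond. What is new in the product is a pair of fused rings sharing C7-N8: a three-membered ring of C7, N8 and the oxygen, and a four-membered ring of C7, N8, C6 and C2. C7 now bears four single bonds, and N8 bears three. Both barriers are electronic energies in the gas phase, counted from the minimum at the reactant end of the path, on geometries from B3LYP-D3(BJ)/def2-SVP. +0.3 kcal/mol: by so much this step's barrier moves from B3LYP/def2-SVP, 78.4 kcal/mol, to B3LYP-D3(BJ)/def2-SVP, 78.7 kcal/mol. Of its class 33 steps are computed alike: for them that move has a median of +0.4 kcal/mol, and eight of ten lie between 0.0 kcal/mol and +0.7 kcal/mol: this step lies inside that span. A small median move, +0.4 kcal/mol: the allowance is what to mind; what carries over to a next step computed alike is the barrier at B3LYP/def2-SVP plus the class's median, with an allowance of 0.4 kcal/mol, as an estimate of the barrier at B3LYP-D3(BJ)/def2-SVP: eight of ten or more of the counted steps lay inside. This step's own barriers, 78.4 kcal/mol at B3LYP/def2-SVP and 78.7 kcal/mol at B3LYP-D3(BJ)/def2-SVP, differ by 0.3 kcal/mol; with the median added the sum reads 78.8 kcal/mol and misses by 0.1 kcal/mol: within the allowance. This step belongs to the 33 steps counted.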